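Start with the drawing, `COB(OC)[C@@H:9]1[CH:3]=[CH:7][CH2:1]1`, and see what sits where. This is a four-membered ring with one double bond in it. C9 carries one hydrogen and the dimethoxyboryl group, and the boron in that group carries two methoxy groups. C9 is bonded to C3 and to C1. C3 and C7 share the ring double bond, and C1 is a methylene end with two hydrogens.

The ring opens to a conjugated diene. C9-C1 breaks, C9-C3 rises to a double bond, C7-C1 rises to a double bond, and C3-C7 drops to a single bond. Both paths make these same changes. They go by the name of the alkene left at C9-C3: the Z-alkene path gives `C=C/C=C\B(OC)OC` and the E-alkene path gives `C=C/C=C/B(OC)OC`.

From the structures, the two ends of the breaking bond should turn in the same sense. The forecaster reasoned that the group on C9 alone would make the choice. Swinging that group outward would give the E-alkene, and swinging it inward would give the Z-alkene. The forecaster mistakenly thought that an inward swing would push the group against the hydrogen on C7; that swing in fact turns it towards C1 and the inward hydrogen there. The forecaster argued that on an inward swing the empty orbital on boron would sit over the electron pair of the breaking bond and accept from it. An outward swing should forgo that help. The forecaster judged that the two methoxy groups would blunt this acceptor power by feeding lone-pair density into the empty orbital. The forecaster thought that the electronic help would still outweigh the cost of the inward swing. The forecaster expected that the Z-alkene path would have the lower barrier. It also guessed a figure for the gap between the two barriers.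

Barriers are counted from the reactant at its lowest located minimum; unless something else is named they are given in electronic energy, in the gas phase, at ωB97M-V/def2-TZVP//B3LYP-D3(BJ)/def2-SVP. On the order of the two barriers, the blind forecast that the Z-alkene path would have the lower barrier holds: the barrier in electronic energy above the reactant at its lowest located minimum at ωB97M-V/def2-TZVP//B3LYP-D3(BJ)/def2-SVP in the gas phase on the Z-alkene path, 30.4 kcal/mol, is lower than that on the E-alkene path, 34.0 kcal/mol. The blind forecast of 2.0 kcal/mol for the gap by which the Z-alkene path would lie below the other, both barriers taken in electronic energy above the reactant at its lowest located minimum at ωB97M-V/def2-TZVP//B3LYP-D3(BJ)/def2-SVP in the gas phase, came out 1.6 kcal/mol too small, which counts as a hit.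

Set side by side, the barrier in electronic energy above the reactant at its lowest located minimum at ωB97M-V/def2-TZVP//B3LYP-D3(BJ)/def2-SVP in the gas phase of the E-alkene path lies 3.6 kcal/mol above that of the Z-alkene path. The Z-alkene path is favoured over the E-alkene path, of the paths computed. A second pair of barriers comes from the method that produced the geometries. The barrier in electronic energy above the reactant at its lowest located minimum at B3LYP-D3(BJ)/def2-SVP in the gas phase on the E-alkene path, 31.0 kcal/mol, is higher than that on the Z-alkene path, 27.5 kcal/mol. Turning from the barriers to the two products, the reaction energy in electronic energy between the separate, relaxed molecules of the two sides at ωB97M-V/def2-TZVP//B3LYP-D3(BJ)/def2-SVP in the gas phase on the E-alkene path, -13.2 kcal/mol, is lower than that on the Z-alkene path, -11.6 kcal/mol.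

Now for the transition states themselves. By bond order is meant the Wiberg bond order in the IAO basis, by charge the IAO charge, at B3LYP-D3(BJ)/def2-SVP. As for their position along the way, the transition state is central in both paths. The two paths are about the same in the C9-C1 distance and the charge on C1, all at the transition state. The next atom to look at is C9, the carbon that carries boron. The charge on C9 at the E-alkene transition state, -0.26 e, is more negative than that at the Z-alkene transition state, -0.22 e.

Does the charge on C9 go along with the barrier here?

In this pair the lower barrier in electronic energy above the reactant at its lowest located minimum at ωB97M-V/def2-TZVP//B3LYP-D3(BJ)/def2-SVP in the gas phase goes with the less negative charge on C9 at the transition state.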